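`C[C:3]1(C)[CH:4]=[CH:8][C:7](c2ccccc2)=[CH:2][S:6]1`

Two methyl groups sit on C3, the saturated ring carbon bonded to the ring sulfur S6. A phenyl group sits on C7, and C7 is joined by a double bond to C2, the carbon on the other side of S6. The remaining ring atoms, C4 and C8, each carry one hydrogen and share the other double bond of the ring. The step as drawn is `C[C:3]1(C)[CH:4]=[CH:8][C:7](c2ccccc2)=[CH:2][S:6]1>>C[C:3](C)=[CH:4]/[CH:8]=[C:7](/c1ccccc1)[CH:2]=[S:6]`. The step drawn here, read from left to right, is a six-electron ring opening of a 2H-thiopyran, in which the bond from sulfur to the saturated ring carbon breaks, to an open-chain thiocarbonyl compound with a cis middle double bond.

Read from the drawing, S6-C3 breaks and no bond forms. S6-C2 rises to a double bond, and so do C3-C4 and C8-C7, while C4-C8 and C7-C2 each drop to a single bond. C3 ends up in an alkene that carries its two methyl groups, and S6 ends up as the sulfur of a thiocarbonyl group on C2.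

From these structures the forecaster reasoned that a single breaking bond and a shift of the double bonds would pass through one saddle point. The forecaster argued that a thiocarbonyl group would be a weak pi bond compared with the sulfur-carbon single bond that it would replace, so the open form should lie above the closed ring in energy. An uphill profile should give a transition state that resembles the product, and the forecaster concluded that it would be late. For the height, the forecaster reasoned that the penalty for generating the thiocarbonyl would come on top of the barrier of the ring opening itself.

For the energies along the path, unless the sentence names something else, read every energy as electronic energy at B3LYP-D3(BJ)/def2-SVP in the gas phase and every barrier as measured from the minimum at the reactant end of the path. For the bonds, by bond order is meant the Wiberg bond order in the IAO basis, by charge the IAO charge.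

The bond to watch is S6-C3, the one drawn as breaking. 2% into the stretch of the path in which the bonds change, the electronic energy at B3LYP-D3(BJ)/def2-SVP in the gas phase stands at 5.7 kcal/mol above the minimum at the reactant end of the path; S6-C3 is 2.01 Å long (bond order 0.89). At what place in that stretch does S6-C3 reach the midpoint of its change? S6-C3 is half changed at 52% of the stretch of the path in which the bonds change. Where does the transition state lie? The transition state comes at 72% of that stretch. On the character of this saddle point, the blind forecast that the transition state would be late holds: early or late is judged here by the bond order: the breaking bond has come 76% of its way at the transition state (early under 40%, late over 60%), which makes it late; the place on the way, in per cent of the stretch, is a second measure.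

How high is the saddle point? The calculation assigns it a 31.9 kcal/mol barrier above the minimum at the reactant end of the path, in electronic energy at ωB97M-V/def2-TZVP//B3LYP-D3(BJ)/def2-SVP in the gas phase. The energies of the path itself carry a 23.8 kcal/mol barrier above the minimum at the reactant end of the path, in electronic energy at B3LYP-D3(BJ)/def2-SVP in the gas phase. The blind forecast of 29.0 kcal/mol for the barrier in electronic energy above the minimum at the reactant end of the path at B3LYP-D3(BJ)/def2-SVP in the gas phase proved 5.2 kcal/mol too high. Regarding the profile as a whole, the blind forecast that the path would run in one stage holds: the path runs in one stage.

Past the saddle point, S6-C3 is again the bond to read. 99% into the stretch of the path in which the bonds change, the electronic energy at B3LYP-D3(BJ)/def2-SVP in the gas phase stands at 22.6 kcal/mol above the minimum at the reactant end of the path; S6-C3 is 2.90 Å long (bond order 0.09). From the point at 99% of that stretch the energy has 3.1 kcal/mol yet to fall to the minimum at the product end of the path. The calculation gives a reaction energy that comes to 19.5 kcal/mol between the minima at the two ends of the path, in electronic energy at B3LYP-D3(BJ)/def2-SVP in the gas phase.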